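The bonds to be made and broken carry their atom labels in `C[C:8]1=[C:7](C2CC2)[O:9][C:1](=[O:3])[C:6]1=[O:10]>>C[C:8]([C:7](C1CC1)=[O:9])=[C:6]=[O:10].[C-:1]#[O+:3]`. The step drawn here, read from left to right, is a loss of carbon monoxide from a furan-2,3-dione to an alpha-oxoketene. The reactant `C[C:8]1=[C:7](C2CC2)[O:9][C:1](=[O:3])[C:6]1=[O:10]` is a five-membered ring of C1, C6, C8, C7 and O9. C1 is bonded to the ring oxygen O9 and to C6, and it bears the exocyclic oxygen O3 through a double bond. C6 stands between C1 and C8 and bears the exocyclic oxygen O10, also through a double bond. The ring thus holds two adjacent carbonyl carbons. C7 and C8 are the two ends of the ring's carbon-carbon double bond. C7 is bonded to O9 and bears the cyclopropyl group, and C8 bears the methyl group. Two bonds break, O9-C1 and C1-C6, and no bond forms between atoms that were unbonded in the reactant. Both of these bonds end at C1, which keeps O3 as its one partner. C1-O3 rises to a triple bond in `[C-]#[O+]`, a molecule of these two atoms alone. The other four ring atoms and O10 make up the open chain of `C[C:8](=[C:6]=[O:10])[C:7](=[O:9])C1CC1`. In it, O9-C7 rises to a double bond, C6-C8 rises to a double bond and C8-C7 drops to a single bond. C7 now bears O9 as a carbonyl oxygen beside the cyclopropyl group, and C6 carries two double bonds, one to C8 and one to O10, the latter drawn double on both sides of the arrow. Counted from the reactant at its lowest located minimum: electronic energies, gas phase, geometries from B3LYP-D3(BJ)/def2-SVP throughout. From M06-2X/def2-TZVP to ωB97M-V/def2-TZVP this step's barrier goes from 31.6 kcal/mol to 30.7 kcal/mol: by -0.9 kcal/mol. That move has a median of -1.0 kcal/mol in its class (219 steps computed alike) and runs from -1.5 kcal/mol to -0.4 kcal/mol in eight of ten: this step lies inside that span. A next step of this class computed alike: its barrier at M06-2X/def2-TZVP plus the class's median, give or take 0.6 kcal/mol, is what to expect at ωB97M-V/def2-TZVP: it held in eight of ten or more of these steps. Tried on this step: 30.6 kcal/mol expected, 30.7 kcal/mol found at ωB97M-V/def2-TZVP: off by 0.1 kcal/mol, inside the allowance.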